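Let us start from what the forecaster could see: the two drawn molecules, the list of bonds that change, and what was asked. No energy and no optimised geometry lay before it. On the board, partner A is `C=C[C:3]#[N+:1][O-:2]`, which bears N1, O2 and C3, and partner B is `CN(C)/[CH:9]=[CH:6]/C#N`, which bears C6 and C9. In partner A the three labelled atoms stand in a row, C3 bonded to N1 and N1 to O2, with a vinyl group on C3, a formal positive charge on N1 and a formal negative one on O2. In partner B, C9 carries the dimethylamino group and C6 the cyano group. C3-C9 forms and O2-C6 forms, so a ring closes, and we get `C=CC1=NO[C@@H](C#N)[C@@H]1N(C)C`. At the saddle point the reacting atoms form a ring of five atoms.

Now the forecast. The forecaster pictured the dimethylamino group pushing electron density toward C6 and the cyano group pulling it there. It reasoned that C6 would be the nucleophilic end of the alkene and C9 the electrophilic end. In partner A it thought C3 electrophilic and O2 nucleophilic. To the forecaster, the pairing would then set like against like at both new bonds. The barrier should therefore stand above that of a matched pairing, it reasoned, yet the forecaster judged both partners reactive enough for a value in the middle of the usual range. For the geometry, the forecaster argued that C3 would interact more strongly than O2. It expected the carbon-carbon contact to be the tighter of the two and the carbon-oxygen contact the more open one. The forecaster thought the alkene would still be largely intact with both new bonds long, and it concluded that the transition state should be early.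

We turn to the optimised saddle point, which has a single imaginary frequency of 480i cm-1. We go bond by bond, beginning with geometry. The carbon-carbon contact comes out as C3-C9 at 2.05 Å at the transition state. The forecast of 2.20 Å for C3-C9 was 0.15 Å too long, which counts as a hit. On the oxygen side we find O2-C6 at 2.29 Å. For that distance, the forecast of 2.45 Å for O2-C6 was 0.16 Å too long.

How far have the bonds come? A convention before we answer: bond orders are Wiberg bond orders in the IAO basis and charges are IAO charges, at B3LYP-D3(BJ)/def2-SVP. On that scale, C3-C9 has made 41% of its change in bond order at the transition state, and O2-C6 has made 25% of its change in bond order. Across the pair, the two forming bonds have made 33% of their change in bond order on average. The alkene bond itself appears as C9-C6 with a bond order of 1.39. Where does that put the saddle point on the path? The blind forecast that the transition state would be early holds: the transition state is early.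

That leaves the energy, and here we fix our terms once: the level is ωB97X-D/def2-TZVP//B3LYP-D3(BJ)/def2-SVP in the gas phase and the energies are given in free energy (low modes after Grimme, 1 M), unless something else is named; a barrier is counted from the complex of the two partners. Splitting the climb into the two partners and their contact, the 25.2 kcal/mol of electronic energy to distort partner A, the 11.1 kcal/mol of electronic energy to distort partner B and the electronic interaction energy of -17.7 kcal/mol between them add up to the barrier of 18.6 kcal/mol in electronic energy above the separated molecules at B3LYP-D3(BJ)/def2-SVP in the gas phase. The number that was asked for is another one, and the calculation returns a 34.2 kcal/mol barrier in free energy (low modes after Grimme, 1 M) above the complex of the two partners at ωB97X-D/def2-TZVP//B3LYP-D3(BJ)/def2-SVP in the gas phase. Against this value, the blind forecast of 17.0 kcal/mol for the barrier in free energy (low modes after Grimme, 1 M) above the complex of the two partners at ωB97X-D/def2-TZVP//B3LYP-D3(BJ)/def2-SVP in the gas phase was 17.2 kcal/mol too low.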